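`COC(=O)c1ccc([C@:1]2(C)[CH2:4][C:8](=O)[O:5]2)cc1`

The two bonds to be broken are C4-C8 and C1-O5, and the reaction as drawn is `COC(=O)c1ccc([C@:1]2(C)[CH2:4][C:8](=O)[O:5]2)cc1>>COC(=O)c1ccc([C:1](C)=[CH2:4])cc1.O=[C:8]=[O:5]`. The step drawn here, read from left to right, is a loss of carbon dioxide from a beta-lactone ([2+2] cycloreversion to an alkene). The reactant `COC(=O)c1ccc([C@:1]2(C)[CH2:4][C:8](=O)[O:5]2)cc1` is a lactone with a four-membered ring made of C1, C4, C8 and O5. C8 is the carbonyl carbon of that ring: it carries an exocyclic oxygen by a double bond and has single bonds to the ring oxygen O5 and to C4. C4 is a methylene group with two hydrogens. C1 is a stereocentre, drawn with a defined configuration, and its four different partners are O5, C4, a methyl group and a benzene ring. This benzene ring bears a methyl ester para to C1. No atom in the drawing carries a formal charge, on either side of the arrow. Loss of the two bonds leaves two fragments, C1 with C4 and C8 with O5. The C4-C1 bond rises to a double bond, which gives the alkene `[CH2:4]=[C:1](C)c1ccc(C(=O)OC)cc1`, with C4 as its terminal methylene end. The O5-C8 bond rises to a double bond beside the carbonyl double bond of C8, which gives carbon dioxide, `O=C=O`. The geometries are those optimised in the gas phase, and a solvent model enters by single-point energies on them; the zero of every barrier is the reactant at its lowest located minimum; barriers are told in electronic energy, at B3LYP-D3(BJ)/def2-SVP. This step's barrier is 32.5 kcal/mol in the gas phase and 27.4 kcal/mol in a conductor-like polarizable continuum model of acetonitrile: the change of medium shifts the barrier by -5.1 kcal/mol. Looking at all 172 counted steps of this class, this change of medium moves the barrier by -4.1 kcal/mol in the median; -6.8 kcal/mol to -0.6 kcal/mol covers eight of ten steps; this step is one of the counted; it lies within that span. Turning to a further step of this class, take 4.1 kcal/mol off the value in the gas phase, and the result estimates that step's barrier in the conductor-like model of acetonitrile, plus or minus 3.5 kcal/mol (so far does the span reach from its median); no error of a continuum model is in that margin, only the spread of the shift; with 3.5 kcal/mol of margin on 4.1 kcal/mol, eight cases of ten share the sign of the shift, while its size runs from -6.8 kcal/mol to -0.6 kcal/mol. With this step's own numbers the rule reads 32.5 kcal/mol less 4.1 kcal/mol, or 28.4 kcal/mol; computed in the conductor-like model of acetonitrile, the barrier is 27.4 kcal/mol; the two lie 1.0 kcal/mol apart, inside the margin; had nothing been taken off, 5.1 kcal/mol would lie between the two.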